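The two partners are methanol, `C[OH:8]`, and a nitroso compound, `NC(=O)[N:2]=[O:7]`. In methanol the oxygen O8 carries a methyl group and the hydrogen H8. In the other partner the nitrogen N2 is doubly bonded to the oxygen O7 and singly bonded to a carbonyl carbon, which in turn bears an amino group. The product is `C[O:8][N:2](C(N)=O)[OH:7]`.

Which bonds must change? N2-O8 forms and O7-H8 forms, while O8-H8 breaks. N2-O7, drawn double in the reactant, drops to a single bond. The atoms N2, O7, H8 and O8 make up a ring of four atoms at the transition state.

What would one expect from the structures alone? The forecaster reasoned that the carbonyl group would draw electron density from the nitroso nitrogen and make it open to attack by the alcohol oxygen. It reasoned that nothing in the two molecules would spread charge enough to support an ionic intermediate in the gas phase, so the path should run in one stage. The forecaster thought that negative character would build on the nitroso oxygen as the alcohol oxygen came in, and that the proton would move only then. The break of the old bond to hydrogen and the making of the new one were expected to go together. The forecaster concluded that the transition state would be late. The cramped ring was expected to make the proton transfer awkward, and the forecaster judged that this would be the main source of the barrier.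

Two conventions are needed for what comes next. For the energies, energies are given in electronic energy at B3LYP-D3(BJ)/def2-SVP in the gas phase, unless something else is named, and a barrier is counted from the complex of the two partners. For the bonds, the bond orders are of Wiberg's kind, in the IAO basis.

Where do the atoms stand near the reactant end? The things to look at are the distance between nitrogen and the incoming oxygen, and where the hydrogen sits. In the calculation, 4% into the stretch of the path in which the bonds change, the electronic energy at B3LYP-D3(BJ)/def2-SVP in the gas phase stands at 12.2 kcal/mol above the complex of the two partners; N2-O8 is 2.04 Å long (bond order 0.18), O7-H8 is 2.09 Å long (0.02), O8-H8 is 0.97 Å long (0.84).

How high is the top of the path? The computed profile has a 42.9 kcal/mol barrier in electronic energy above the complex of the two partners at B3LYP-D3(BJ)/def2-SVP in the gas phase. On the same geometries, the second level yields a 44.6 kcal/mol barrier in electronic energy above the complex of the two partners at ωB97M-V/def2-TZVP//B3LYP-D3(BJ)/def2-SVP in the gas phase. On the height, the blind forecast of 32.0 kcal/mol for the barrier in electronic energy above the complex of the two partners at B3LYP-D3(BJ)/def2-SVP in the gas phase lies 10.9 kcal/mol under the calculated value.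

Where on the path does that top lie? The transition state lies at 61% of the stretch of the path in which the bonds change. Regarding its position, the blind forecast that the transition state would be late does not hold: judged by how far the bond changes have come, the transition state is central.

What does the ring look like beyond the top? The hydrogen is again the atom to watch, with its two oxygen neighbours. Here 76% into the stretch of the path in which the bonds change, the electronic energy at B3LYP-D3(BJ)/def2-SVP in the gas phase stands at 25.8 kcal/mol above the complex of the two partners; N2-O8 is 1.65 Å long (bond order 0.87), O7-H8 is 1.00 Å long (0.72), O8-H8 is 1.56 Å long (0.14).

Does the path have one stage or several? The blind forecast that the path would run in one stage holds: along the path the bonds change in one stage.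

That leaves the sequence of the two bonds to hydrogen. At the top of the path, at the transition state, O8-H8 and O7-H8 are about equally far along. As to the sequence along the path, the blind forecast that the two bonds would change together along the path is left without a verdict here.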